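`c1cc(C/[C:3](=[O+:9]/[O-:1])[CH2:7]c2ccoc2)co1`

Two furylmethyl groups sit on C3, the central carbon of the carbonyl oxide, in the reaction as drawn: `c1cc(C/[C:3](=[O+:9]/[O-:1])[CH2:7]c2ccoc2)co1>>c1cc(C/[C:3]([O:9][OH:1])=[CH:7]/c2ccoc2)co1`. As drawn, from left to right, this step is a 1,4-shift of a hydrogen from the syn alkyl group of a carbonyl oxide to its end oxygen. In the reactant `[O-:1][O+:9]=[C:3](Cc1ccoc1)[CH2:7]c1ccoc1`, C3 carries a double bond to O9, and O9 carries the end oxygen O1; O9 bears a formal positive charge, O1 a formal negative charge, and the molecule as a whole is neutral. Each furyl group is a five-membered ring of four carbons and one oxygen, attached to its methylene carbon through a ring carbon that is not adjacent to the ring oxygen. One of the two methylene carbons is C7: it is bonded to C3, to its furyl ring, to H7 and to a further hydrogen. Four atoms in a row, C7, C3, O9 and O1, link the carbon that holds H7 in the reactant to the oxygen that holds it in the product. In the same step, H7-C7 breaks and H7-O1 forms, C7-C3 rises to a double bond, and C3-O9 drops to a single bond. The product `[OH:1][O:9]/[C:3](=[CH:7]\c1ccoc1)Cc1ccoc1`, free of formal charges, is a vinyl hydroperoxide: O1 bears the former H7, and C7 bears one hydrogen beside its furyl ring. One level throughout, B3LYP-D3(BJ)/def2-SVP, geometries and harmonic frequencies included; 298.15 K, an ideal gas at 1 atm; in this class one molecule passes through the saddle point; each barrier is taken from the reactant at its lowest located minimum. A free energy of activation holds more than the electronic barrier: the changes in zero-point energy and thermal enthalpy, and the entropy change times minus the temperature. -3.1 kcal/mol: that is the correction of this step, whose barrier is 19.6 kcal/mol in electronic energy and 16.5 kcal/mol in free energy. One molecule keeps its translation and nearly all its rotation: the entropy term alone comes to -0.1 kcal/mol. Over 52 counted steps of the class: a median correction of -2.5 kcal/mol, -3.5 kcal/mol to -2.1 kcal/mol for four in five; this step's correction lies inside that range. To estimate a further step of this class, take 2.5 kcal/mol off its electronic barrier and expect to be within 1.0 kcal/mol, as for at least four in five counted steps. What the median correction gives here, 17.1 kcal/mol, misses the computed 16.5 kcal/mol by 0.6 kcal/mol: inside the margin.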